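A methyl group and a furan ring flank the reacting atoms in `C[C:4](=[O:9])[N-:1][N+:2]#[C:7]c1ccco1>>C[c:4]1[o:9][c:7](-c2ccco2)[n:2][n:1]1`: the methyl group stands on C4, which also carries O9 as a carbonyl oxygen, and the furan ring stands on C7, joined through the ring carbon next to the furan oxygen. As drawn, from left to right, this step is a ring closure of an N-acyl nitrile imine to a 1,3,4-oxadiazole. The reactant is an open chain of five heavy atoms in the order O9, C4, N1, N2, C7, with substituents at C4 and C7 alone. As drawn it carries two formal charges, minus on N1 and plus on N2, and the molecule as a whole is neutral. C4 is bonded to O9 by a double bond, to N1 by a single bond, and to the methyl carbon. N1 and N2 each have two neighbours in the chain and bear no hydrogen. C7 is bonded to N2 by a triple bond and to the furan carbon by a single bond. O9 has C4 as its one neighbour, and O9 and C7 stand at the two ends of the chain, so a bond between them closes a ring. One bond forms, C7-O9, and none breaks. With the ring of the product written in localised bonds, C4-O9 drops to a single bond, N1-C4 rises to a double bond, and C7-N2 drops from a triple bond to a double bond. The product has a new five-membered ring, in which O9 links C4 and C7 and the two nitrogens are adjacent; C4 bears the methyl group, C7 bears the furan ring, and the formal charges are gone. In this class one molecule passes through the saddle point; level, geometries and harmonic frequencies: B3LYP-D3(BJ)/def2-SVP, gas phase; both barriers count from the reactant at its lowest located minimum. Vibrations keep half a quantum each even at absolute zero: the zero-point energy; its change on the way to the saddle point goes into the barrier. This reaction's barrier: 5.7 kcal/mol in electronic energy, 5.4 kcal/mol with zero-point energy; the correction is -0.3 kcal/mol. Four in five of 97 counted reactions of the class show a correction from -0.5 kcal/mol to -0.3 kcal/mol, median -0.4 kcal/mol. For a further reaction of the class: its electronic barrier less 0.4 kcal/mol, margin 0.1 kcal/mol: enough in at least four of five counted reactions. 5.7 kcal/mol less 0.4 kcal/mol leaves 5.3 kcal/mol; computed: 5.4 kcal/mol; the gap, 0.1 kcal/mol, lies inside the margin.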